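`CO[CH:1]=[CH2:10].Fc1cc(F)cc([C:7](=[O:2])[O:6][OH:4])c1>>CO[C@H:1]1[CH2:10][O:4]1.Fc1cc(F)cc([C:7]([OH:2])=[O:6])c1`

`FC(F)(F)C(F)(F)[CH:1]=[CH2:10].Fc1cc(F)cc([C:7](=[O:2])[O:6][OH:4])c1>>FC(F)(F)C(F)(F)[C@@H:1]1[CH2:10][O:4]1.Fc1cc(F)cc([C:7]([OH:2])=[O:6])c1`

Taken from left to right as drawn, each of the two reactions is an epoxidation of an alkene by a peracid (the Prilezhaev reaction).

A single group separates the two reactions: the methoxy member has a methoxy group on C1 where the pentafluoroethyl member has a pentafluoroethyl group. The left-hand side of each reaction holds two molecules. One is an alkene with the double bond C10-C1, and the other is a peracid with two fluorine atoms on its aromatic ring. In this peracid, C7 bears O2 through a double bond and O6 through a single bond, and the chain continues from O6 to O4 and then to H4. The right-hand side of each reaction also holds two molecules: an epoxide, whose three-membered ring consists of C1, C10 and O4, and a carboxylic acid. For both members, the right-hand side has three new bonds, C10-O4, C1-O4 and H4-O2, whereas O4-H4 and O4-O6 are gone. C10-C1 drops to a single bond, C7-O2 drops to a single bond and O6-C7 rises to a double bond. The changed group stands directly on C1, an atom whose bonds change, on each side of the reaction. On the left-hand side, C1 is an alkene carbon. On the right-hand side, it is a ring atom of the epoxide, bonded to C10 and O4. The methoxy group is attached to C1 through its oxygen atom, the pentafluoroethyl group through its difluorinated carbon atom.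

A reaction energy is, for both members, the difference between the separate, relaxed molecules of the two sides, left-hand side subtracted from right-hand side; reaction energies are ranked with their signs, the more negative being the lower, and not ranked at 1.0 kcal/mol or less apart; at neither level is a structure relaxed again: reactants and products stand as optimised at B3LYP-D3(BJ)/def2-SVP; neither the kind of energy nor the medium changes: each number is an electronic reaction energy in the gas phase.

At M06-2X/def2-TZVP, -53.4 kcal/mol is computed as the reaction energy of the methoxy member, -52.4 kcal/mol as that of the pentafluoroethyl member; neither is named as the lower, since 1.0 kcal/mol is too close to call.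

The methoxy member's reaction energy at ωB97M-V/def2-TZVP amounts to -50.4 kcal/mol, the pentafluoroethyl member's to -48.8 kcal/mol; the two differ by 1.6 kcal/mol, with the methoxy member the lower.

The difference, the pentafluoroethyl member's reaction energy less the methoxy member's, is itself a reaction energy: that of a formal exchange, the pentafluoroethyl member's reaction run forwards and the methoxy member's run backwards.

Putting ωB97M-V/def2-TZVP in place of M06-2X/def2-TZVP shifts the methoxy member's reaction energy by +3.0 kcal/mol and the pentafluoroethyl member's by +3.6 kcal/mol: the difference goes from +1.0 kcal/mol to +1.6 kcal/mol, a change of 0.6 kcal/mol.

From 492 reactions of this class 756 pairs were formed and counted: this change of level shifts a reaction energy by 3.1 kcal/mol and the difference within a pair by 0.2 kcal/mol, median sizes; in eight pairs out of ten the difference changes by at most 0.4 kcal/mol; 420 pairs can be ranked at M06-2X/def2-TZVP, and at ωB97M-V/def2-TZVP the ranking is unchanged in 391, reversed in none and lost, as too close, in 29; the pairs counted for the class include this pair.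

For one more pair from the class, the difference at M06-2X/def2-TZVP is kept as the estimate at ωB97M-V/def2-TZVP, with 0.4 kcal/mol either way covering eight cases out of ten; the ranking is kept in 391 of 420 ranked pairs; single reaction energies are shifted at least twice as much, 3.1 kcal/mol against 0.2 kcal/mol in the median; the accuracy of either level is not what these counts test.

Held against that rule, this pair's difference changes by 0.6 kcal/mol, outside the rule's 0.4 kcal/mol; and a ranking is possible at ωB97M-V/def2-TZVP (the methoxy member lower) but not at M06-2X/def2-TZVP.

How often such an estimate holds was counted on some computed cases of the class; for further cases it may hold less often.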